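`N1(CC2CCOCC2)CCN(CC1=O)c1c[n:5][nH]c(=O)c1Cl.C[CH2:6][Br:4]`

A: On the left, N5 sits in its ring between a carbon bearing hydrogen and a ring nitrogen bearing hydrogen, and C6 carries a methyl group and Br4: `N1(CC2CCOCC2)CCN(CC1=O)c1c[n:5][nH]c(=O)c1Cl.C[CH2:6][Br:4]>>O=c1[nH][n+:5](cc(N2CCN(C(C2)=O)CC2CCOCC2)c1Cl)[CH2:6]C.[Br-:4]`

B: What lies around the ring beyond N5?

A: Past that carbon comes a carbon bearing an amine nitrogen of a piperazinone ring, then a carbon bearing chlorine, then a carbonyl carbon joined to the nitrogen bearing hydrogen.

B: And which bonds change?

A: N5-C6 forms and C6-Br4 breaks. In the product N5 bears the ethyl group and a formal positive charge, and bromide stands apart.

A: The step is a substitution of halide by a pyridine-type nitrogen.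

B: What is open, then? How high does the barrier lie, in which kind of energy, and counted from where?

A: For what comes now, barriers count from the separate molecules, in gas-phase electronic energy, where nothing else is named. The source of the structures and energies is OrbMol v2, a neural network potential. The calculation gives this saddle point a barrier of 35.3 kcal/mol in electronic energy above the isolated molecules. The path was traced from a single starting conformer.

B: That is the bare electronic energy. What does the next kind of energy look like, and how are the soft vibrations treated?

A: In the treatment of low modes after Grimme, each vibration's entropy lies between that of a harmonic oscillator and that of a free rotor, the softer the vibration, the closer to the rotor, while zero-point energy and enthalpy stay harmonic. The same saddle point then carries a barrier of 49.2 kcal/mol in free energy (1 atm, 298 K, low modes after Grimme) above the separate molecules. The barrier measured from the separated molecules grows by 13.9 kcal/mol once free energy is used instead of electronic energy.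

B: From where else can the count begin?

A: From the two partners held in contact, where the saddle point has a barrier of 41.7 kcal/mol in electronic energy above the complex of the two partners. From the complex of the two partners the electronic barrier is 6.4 kcal/mol higher than from the separated molecules.

B: And the free energy from that same zero?

A: There the calculation gives a barrier of 42.6 kcal/mol in free energy above the two partners' complex. The potential approximates ωB97M-V with def2-TZVPD.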